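A: Take `O=[S:7]1(=O)[CH2:5][CH:3]=[CH:6][C@@H:9]1c1ccc(C(F)(F)F)cc1>>O=[S:7]=O.FC(F)(F)c1ccc(/[CH:9]=[CH:6]\[CH:3]=[CH2:5])cc1`: do C5-S7 and C9-S7 both have to break, and what is made in their place?

B: The step drawn here, read from left to right, is a cheletropic loss of sulfur dioxide from a 3-sulfolene to a diene. Yes, C5-S7 and C9-S7 both break, and they are the two bonds that are gone on the product side. No pair of atoms that stands apart in the reactant is joined in the products. What is made lies within the carbon chain: C5-C3 rises to a double bond, C6-C9 rises to a double bond, and C3-C6 drops to a single bond.

Now look at each molecule. The reactant is a single molecule with a five-membered ring, and S7 is the one ring atom that is not carbon. S7 bears two doubly bonded oxygens and is bonded to both C5 and C9. C5 is a methylene carbon with two hydrogens. C9 carries one hydrogen and a benzene ring, and that ring has a trifluoromethyl group at its para position. C9 is also a stereocentre as drawn, and it is a stereocentre on the reactant side alone.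

The product side holds two separate molecules. One is sulfur dioxide, which is S7 with its two oxygens and no bond to carbon. The other is an open-chain diene of four carbons, with C5 as its methylene end and C9 as the end that bears the benzene ring. The C6-C9 double bond is drawn cis, with the benzene ring and C3 on the same side of it.

Everything here is at B3LYP-D3(BJ)/def2-SVP in the gas phase, the geometries and harmonic frequencies too; a reaction energy here is the product side's energy less the reactant side's, taken between the separate, relaxed molecules of the two sides; in this class one molecule becomes two; 298.15 K, every species an ideal gas at 1 atm. In electronic energy the reaction energy is 6.1 kcal/mol, in free energy -10.1 kcal/mol: this step's correction comes to -16.2 kcal/mol. By itself the entropy term is -14.1 kcal/mol: each of the two products has translation and rotation of its own, where the one reactant had a single share; beside the entropy term stands -2.1 kcal/mol of zero-point energy and thermal enthalpy. Leaving the class aside and counting all 8,144 computed steps in which one molecule becomes two, none larger than 24 non-hydrogen atoms, -15.1 kcal/mol is the median correction, and from -17.1 kcal/mol to -13.3 kcal/mol lie four in five; for a similar step of a class not counted here: take 15.1 kcal/mol off its electronic reaction energy; margin 2.0 kcal/mol. The margin is too narrow for some kinds of splitting, though, which take off about 18 kcal/mol. -16.5 kcal/mol is the median correction of 493 counted steps of this one class; four in five of them lie from -17.4 kcal/mol to -15.9 kcal/mol; this step lies inside that range. With the class known, take 16.5 kcal/mol off a further step's electronic reaction energy to get the one in free energy, with a margin of 0.9 kcal/mol, that range's farthest reach from its median; the two margins come from how far the corrections scatter; the error of the level itself is in neither. Here the rule by the count of molecules yields -9.0 kcal/mol and the calculation -10.1 kcal/mol: a gap of 1.1 kcal/mol, inside that rule's margin of 2.0 kcal/mol. The class's rule yields 6.1 kcal/mol less 16.5 kcal/mol, that is -10.4 kcal/mol, and leaves 0.3 kcal/mol to the computed -10.1 kcal/mol: inside the class's margin of 0.9 kcal/mol; the nearer estimate is the class's. With the geometries unchanged, a better level, ωB97M-V/def2-TZVP, gives this step an electronic reaction energy of +15.6 kcal/mol.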